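The step is drawn as `C[C:2]1=[CH:4][N:8](N)CO1>>C[C@:2]12OC[N@@+:8]1(N)[CH-:4]2`. In this step, as in every member of its class, a carbon-nitrogen bond forms and a carbon-carbon double bond becomes a single bond; the members are steps that start from one molecule, all from a public data set and recomputed here. For the class it counts which bonds change and which of them share an atom, nothing else in the molecule; no member has more than 10 non-hydrogen atoms.

C2 carries a methyl group and the ring oxygen, and a double bond joins it to C4. C4 carries one hydrogen and a single bond to N8. N8 carries an amino group and a methylene carbon, and that methylene carbon is bonded to the ring oxygen. These five ring atoms, three carbons, one nitrogen and one oxygen, make up a neutral five-membered ring, and the reactant is this one molecule. C2 and N8 both lie in the ring, each joined to C4. N8-C2 forms across the ring. The drawing places the methyl group on one end of the new bond and the amino group on the other. C2-C4 drops to a single bond. The product is a bicyclic molecule with two new rings that share N8-C2: a three-membered ring of N8, C2 and C4, and a four-membered ring of N8, C2, the oxygen and the methylene carbon. C2 now carries four non-hydrogen neighbours. N8 now carries a formal positive charge. C4 bears a formal negative charge beside its one hydrogen.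

B3LYP-D3(BJ)/def2-SVP, gas phase, for energies, geometries and harmonic frequencies alike; in this class one molecule passes through the saddle point, and both barriers count from the minimum at the reactant end of the path. The energy that vibrations keep at absolute zero, the zero-point energy, differs between starting point and saddle point: that difference is added to the electronic barrier. In electronic energy the barrier is 81.0 kcal/mol, with zero-point energy 78.1 kcal/mol: this step's correction comes to -2.9 kcal/mol. Four in five of 77 counted steps of the class show a correction from -2.7 kcal/mol to -1.3 kcal/mol, median -2.0 kcal/mol; this step's correction lies under that range. To estimate a further step of this class, take 2.0 kcal/mol off its electronic barrier and expect to be within 0.7 kcal/mol, as for at least four in five counted steps. The rule's answer for this step is 79.0 kcal/mol, the calculated barrier 78.1 kcal/mol; they part by 0.9 kcal/mol: outside the margin.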